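`CC[CH:6]=[N+:5]=[N-:7].COB(OC)[C:3]#[CH:4]`

Two new bonds have to be made in this step: C6-C4 forms between the carbon end of `CC[CH:6]=[N+:5]=[N-:7]` and the terminal carbon of the alkyne `COB(OC)[C:3]#[CH:4]`, and N7-C3 forms between the terminal nitrogen and the alkyne carbon that bears the dimethoxyboryl group. As drawn, no bond breaks. Inside the partners the drawn bonds give way: C6-N5 drops to a single bond, and C4-C3 drops to a double bond. C6 carries the ethyl group and one hydrogen, and in the product `CC[C@@H:6]1[N:5]=[N:7][C:3](B(OC)OC)=[CH:4]1` it has four different neighbours, so a stereocentre arises there. N5 is formally positive and N7 formally negative in the reactant; the product is drawn free of formal charges. The product holds a ring made of C6, N5, N7, C3 and C4, with the boron group outside it on C3. At the saddle point the reacting atoms form a ring of five atoms.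

How high is the barrier between the complex of the two molecules and this saddle point, and what energy separates the two ends of the path? An energy needs a convention: the level is B3LYP-D3(BJ)/def2-SVP in the gas phase and the energies are given in electronic energy, unless something else is named; a barrier is counted from the complex of the two partners. The optimisation yields a barrier in electronic energy above the complex of the two partners at B3LYP-D3(BJ)/def2-SVP in the gas phase that comes to 12.6 kcal/mol. For the whole step it yields a reaction energy of -45.1 kcal/mol in electronic energy between the minima at the two ends of the path at B3LYP-D3(BJ)/def2-SVP in the gas phase.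

What do the remaining levels return as single points on the optimised structures of the saddle point and of the minima on both sides? The first of them keeps the name of the method and changes the basis set, and the calculation finds a barrier in electronic energy above the complex of the two partners at B3LYP-D3(BJ)/def2-TZVP//B3LYP-D3(BJ)/def2-SVP in the gas phase that comes to 12.7 kcal/mol. Against the starting value, going from B3LYP-D3(BJ)/def2-SVP to B3LYP-D3(BJ)/def2-TZVP//B3LYP-D3(BJ)/def2-SVP, in electronic energy in the gas phase, moves the barrier, counted from the complex of the two partners, by 0.2 kcal/mol, which counts as about the same. The step itself has a reaction energy of -41.5 kcal/mol in electronic energy between the minima at the two ends of the path at B3LYP-D3(BJ)/def2-TZVP//B3LYP-D3(BJ)/def2-SVP in the gas phase.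

Next in line, the single points deliver a barrier in electronic energy above the complex of the two partners at M06-2X/6-311+G(d,p)//B3LYP-D3(BJ)/def2-SVP in the gas phase that comes to 14.7 kcal/mol. In this case, going from B3LYP-D3(BJ)/def2-SVP to M06-2X/6-311+G(d,p)//B3LYP-D3(BJ)/def2-SVP, in electronic energy in the gas phase, raises the barrier, counted from the complex of the two partners, by 2.1 kcal/mol. Alongside stands a reaction energy of -45.8 kcal/mol in electronic energy between the minima at the two ends of the path at M06-2X/6-311+G(d,p)//B3LYP-D3(BJ)/def2-SVP in the gas phase.

The final level has a barrier in electronic energy above the complex of the two partners at ωB97X-D/6-311+G(d,p)//B3LYP-D3(BJ)/def2-SVP in the gas phase that comes to 14.7 kcal/mol. Here going from B3LYP-D3(BJ)/def2-SVP to ωB97X-D/6-311+G(d,p)//B3LYP-D3(BJ)/def2-SVP, in electronic energy in the gas phase, raises the barrier, counted from the complex of the two partners, by 2.1 kcal/mol. For the two ends of the path the result is a reaction energy of -49.4 kcal/mol in electronic energy between the minima at the two ends of the path at ωB97X-D/6-311+G(d,p)//B3LYP-D3(BJ)/def2-SVP in the gas phase.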